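What actually happens when this azomethine ylide meets the alkyne, and how high is the barrier on the way to the ring?

Good question. The place to begin is the reactant end, with every bond still as drawn. Here is the reaction: `C/[N+:4]([CH2-:5])=[CH:3]/c1ccc([N+](=O)[O-])cc1.C[C:6]#[CH:9]>>C[N:4]1[CH2:5][C:6](C)=[CH:9][C@H:3]1c1ccc([N+](=O)[O-])cc1`. As drawn, from left to right, this step is a 1,3-dipolar cycloaddition of an azomethine ylide to an alkyne.

Take the ylide, `[CH2-:5]/[N+:4](C)=[CH:3]\c1ccc([N+](=O)[O-])cc1`, atom by atom. N4 carries a positive formal charge and a methyl group. It is joined by a double bond to C3 and by a single bond to C5, and C5, a methylene end, carries the negative formal charge. C3 holds one hydrogen and a benzene ring with a nitro group para to it. So the chain C3, N4, C5 is the part of this partner that reacts, at both of its ends. In the other partner, `[CH:9]#[C:6]C`, a triple bond joins C9 and C6; C6 bears a methyl group and C9 a hydrogen.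

Now read the right-hand side, `C[C:6]1=[CH:9][C@@H:3](c2ccc([N+](=O)[O-])cc2)[N:4](C)[CH2:5]1`. The product holds a five-membered ring. Walk round it and you meet N4, C5, C6, C9, C3, and then N4 again. The methyl group stays on N4, the nitro-bearing ring stays on C3, and C9 keeps its hydrogen. Comparing the two sides, two bonds form: C3-C9 and C5-C6. C9-C6, a triple bond on the left, is a double bond on the right. N4 and C3 are joined by a single bond in the product, and the formal charges on N4 and C5 are gone.

The drawings give us the two ends. What runs between them is a matter for the calculation, so two conventions are needed. The level is B3LYP-D3(BJ)/def2-SVP in the gas phase, the energies are given in electronic energy and a barrier is counted from the complex of the two partners, unless something else is named. By bond order is meant the Wiberg bond order in the IAO basis, by charge the IAO charge.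

Along the path the bonds change in one stage. Now watch the atom pairs C3 with C9 and C5 with C6: once 4% of the stretch of the path in which the bonds change lies behind, the electronic energy at B3LYP-D3(BJ)/def2-SVP in the gas phase has come to 4.3 kcal/mol above the complex of the two partners; C3-C9 measures 2.70 Å (bond order 0.07), C5-C6 measures 2.68 Å (0.07).

Where does the transition state lie? The transition state lies at 28% of the stretch of the path in which the bonds change.

How high is the barrier at that saddle point? The calculation arrives at a 7.9 kcal/mol barrier above the complex of the two partners, in electronic energy at B3LYP-D3(BJ)/def2-SVP in the gas phase. Beside it stands an 8.4 kcal/mol barrier above the complex of the two partners, in electronic energy at ωB97M-V/def2-TZVP//B3LYP-D3(BJ)/def2-SVP in the gas phase.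

How far have C3-C9 and C5-C6 come there? At the transition state the two forming bonds stand, on average, at 23% of their change in bond order; under 40% counts as early and over 60% as late, so it is early; the per cent of the stretch measures something else, the place on the way.

Now return to C3 with C9 and C5 with C6: once 97% of the stretch of the path in which the bonds change lies behind, the electronic energy at B3LYP-D3(BJ)/def2-SVP in the gas phase has come to 54.7 kcal/mol below the complex of the two partners; C3-C9 measures 1.69 Å (bond order 0.92), C5-C6 measures 1.55 Å (0.97).

At 97% of that stretch the path is not yet at its end: the energy there lies 17.3 kcal/mol above the minimum at the product end of the path. The step has a reaction energy that comes to -72.0 kcal/mol between the minima at the two ends of the path, in electronic energy at B3LYP-D3(BJ)/def2-SVP in the gas phase.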